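`N(c1c(O)c(cc(C(=O)C)[c:5]1)C(=O)C)(C(c1n[nH]nn1)=O)C[CH:9]=[CH2:4]`

What does it cost C5 to bond to C4 in `N(c1c(O)c(cc(C(=O)C)[c:5]1)C(=O)C)(C(c1n[nH]nn1)=O)C[CH:9]=[CH2:4]>>CC(=O)c1[c:5]2c(c(c(c1)C(C)=O)O)N(C[CH:9][CH2:4]2)C(=O)c1nn[nH]n1`?

The change drawn is an attack of an aryl radical on an allyl group that makes a six-membered ring.

C5 is the ring carbon with neither hydrogen nor substituent, and it carries the radical. On one side it has a carbon bearing an acetyl group; on the other, a carbon bearing the amide nitrogen. That nitrogen holds the carbonyl attached to the tetrazole ring and a methylene group, which joins C9. C9 bears one hydrogen and is double-bonded to C4, a terminal methylene carbon. The carbon next to the nitrogen-bearing one holds a hydroxyl group, and a second acetyl group stands on the same benzene ring.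

One bond forms, C4-C5. C4-C9 becomes a single bond, and in the product the radical stands on C9. Nothing breaks in the drawing.

How long is the forming bond at the transition state, and how far has C4-C9 stretched there? The transition state has C4-C5 of length 2.28 Å at the saddle point, beside C4-C9 measuring 1.35 Å at the transition state. The double bond of the drawing shows C4-C9 of length 1.32 Å at the path's reactant end. The two single bonds show a C4-C5 distance of 1.52 Å at the path's end and C4-C9 measuring 1.50 Å at the path's product end.

That leaves the energies. For these, barriers count from the minimum at the start of the path, as gas-phase electronic energy. The neural network potential OrbMol v2 supplied both energies and geometries. The calculation gives a barrier that comes to 5.5 kcal/mol. The barrier is that of one initial conformer.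

And where does the product lie? This step carries a reaction energy that comes to -33.1 kcal/mol from the first minimum to the last. The potential stands in for ωB97M-V/def2-TZVPD.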